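How high is the barrier of the step `F[C:5]F.C[SiH3:8]>>C[SiH2:8][CH:5](F)F`, and what does its transition state look like?

On seeing the structures, the forecaster reasoned that the two fluorine atoms on C5 would matter a great deal. Their lone pairs should feed the empty orbital of this carbon, and that should leave it less hungry than an unsubstituted carbene.

The step drawn here, read from left to right, is an insertion of a singlet carbene into the Si-H bond of a hydrosilane. Partner A is `F[C:5]F`, which bears C5, and partner B is `C[SiH3:8]`, which bears H8 and Si8. C5 carries two fluorine atoms, and Si8 carries a methyl group and three hydrogen atoms, one of them H8. C5-Si8 forms, C5-H8 forms and Si8-H8 breaks. In the drawn product Si8 is bonded to C5, and the former H8 is bonded to C5 beside the two fluorine atoms.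

The forecaster judged that the silicon-hydrogen bond, with hydride character on hydrogen, would be an easy target for an electrophilic carbon. H8 should be drawn toward the empty orbital on C5, and Si8 should then swing in to pair with the lone pair of that carbon. The forecaster concluded that the transition state would be early and governed by the hydrogen transfer. The forecaster argued that a strongly exergonic step would favour an early saddle point. The Si8-H8 bond should be stretched only modestly at that point. The C5-Si8 distance should still be clearly longer than that of a finished bond. The forecaster reasoned that the free-energy barrier would combine an electronic part kept moderate by the fluorine atoms with the entropy cost of bringing two molecules together.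

Now the computed path. The path has a single stage. Among the frontier orbitals, the gap from the HOMO of partner B to the LUMO of partner A at B3LYP-D3(BJ)/def2-SVP, 6.6 eV, is smaller than the gap from the HOMO of partner A to the LUMO of partner B at B3LYP-D3(BJ)/def2-SVP, 9.2 eV.

The energies come next, and energies are given in free energy (harmonic, 1 M) at ωB97M-V/def2-TZVP//B3LYP-D3(BJ)/def2-SVP in the gas phase, unless something else is named, and a barrier is counted from the separated molecules. The overall step has a reaction energy in free energy (harmonic, 1 M) between the separate, relaxed molecules of the two sides at ωB97M-V/def2-TZVP//B3LYP-D3(BJ)/def2-SVP in the gas phase that comes to -43.6 kcal/mol. The electronic profile has a 9.7 kcal/mol barrier in electronic energy above the separated molecules at B3LYP-D3(BJ)/def2-SVP in the gas phase. For the cost of reshaping the two molecules, the electronic distortion energy of partner A at B3LYP-D3(BJ)/def2-SVP in the gas phase, 0.8 kcal/mol, is smaller than that of partner B, 9.5 kcal/mol. Between them the saddle point has an electronic interaction energy of -0.7 kcal/mol between the two distorted partners at the transition state at B3LYP-D3(BJ)/def2-SVP in the gas phase. The climb that decides the question comes out as a 21.5 kcal/mol barrier in free energy (harmonic, 1 M) above the separated molecules at ωB97M-V/def2-TZVP//B3LYP-D3(BJ)/def2-SVP in the gas phase. The blind forecast of 14.0 kcal/mol for the barrier in free energy (harmonic, 1 M) above the separated molecules at ωB97M-V/def2-TZVP//B3LYP-D3(BJ)/def2-SVP in the gas phase lies 7.5 kcal/mol under the calculated value.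

The geometry is the next question. The bond that breaks has an Si8-H8 distance of 1.50 Å at the reactant end of the path, and the saddle point has an Si8-H8 distance of 1.60 Å at the transition state. The forecast of 1.62 Å for Si8-H8 is 0.02 Å longer than the calculated value and counts as a hit. The carbon-hydrogen bond being made shows a C5-H8 distance of 1.11 Å at the product end of the path, and the saddle point shows a C5-H8 distance of 1.68 Å at the transition state. For the carbon-silicon bond, the optimised structures have a C5-Si8 distance of 1.93 Å at the product end of the path and a C5-Si8 distance of 2.07 Å at the transition state. The forecast of 2.35 Å for C5-Si8 is 0.28 Å longer than the calculated value.

Electron density and bonding remain to be read. By bond order is meant the Wiberg bond order in the IAO basis, by charge the IAO charge, at B3LYP-D3(BJ)/def2-SVP. Silicon carries 0.63 e on Si8 at the reactant end of the path and 0.77 e on Si8 at the transition state. The migrating hydrogen carries -0.14 e on H8 at the reactant end of the path and -0.05 e on H8 at the transition state. The carbon carries 0.35 e on C5 at the reactant end of the path and 0.28 e on C5 at the transition state. Between the molecules, partner A has taken up 0.16 e of charge at the transition state, and partner B has given up 0.16 e of charge at the transition state.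

The saddle point carries a C5-Si8 bond order of 0.52 at the transition state, a C5-H8 bond order of 0.40 and an Si8-H8 bond order of 0.52. C5-Si8 stands at 60% of its change in bond order, and C5-H8 stands at 42% of its change in bond order. Si8-H8 stands at 45% of its change in bond order. C5-Si8 is further along than C5-H8 at the transition state, and Si8-H8 and C5-H8 are about equally far along at the transition state. The blind forecast that the hydrogen transfer would lead, with Si8 following, does not hold. The three forming and breaking bonds have made 49% of their change in bond order on average at the transition state, and the structure has a synchronicity of 0.89 at the transition state. On the position of the saddle point along the path, the blind forecast that the transition state would be early does not hold: this is a central transition state.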